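Exam question: which bonds change in this step, and what is its barrier in two calculations on one set of geometries? In `[cH:4]1[cH:11][n:8][n:1][cH:10][n:3]1.CC(C)C[CH:6]=[CH2:5]>>CC(C)C[C@@H:6]1[C@@H:10]2[N:1]=[N:8][C@@H:11]([CH:4]=[N:3]2)[CH2:5]1`, hydrogen is the one substituent on the azine carbons C10 and C11, and the alkene carbon C6 bears one hydrogen and the isobutyl group, while C5 is a methylene end. The step drawn here, read from left to right, is a Diels-Alder reaction of an azine with an alkene. The azine `[cH:4]1[cH:11][n:8][n:1][cH:10][n:3]1` is a ring of six atoms, three of them nitrogen, read round as C4, C11, N8, N1, C10, N3. C10 stands between N1 and N3, C11 between N8 and C4, and these two carbons lie opposite each other in the ring. C4 also bears one hydrogen. The alkene `[CH2:5]=[CH:6]CC(C)C` has its double bond C5-C6 at the end of the chain, with a methylene between C6 and the branching carbon that holds two methyl groups. Two bonds form, C11-C5 and C10-C6, so the methylene end is joined to C11 and the substituted carbon to C10. C5-C6 drops to a single bond. In the azine ring, C11-N8, N1-C10, C4-C11 and C10-N3 each drop to a single bond, while N8-N1 and C4-N3 each rise to a double bond. No atom leaves. The product `CC(C)C[C@H:6]1[CH2:5][C@@H:11]2[CH:4]=[N:3][C@H:10]1[N:1]=[N:8]2` is a bicyclic compound with bridgeheads C10 and C11, linked by three two-atom bridges: N1 and N8, N3 and C4, and C6 and C5. Each bridgehead keeps its hydrogen; C6 keeps the isobutyl group and C5 is now a ring methylene. Gas phase, electronic energies, barriers from the separated molecules; the geometries come from B3LYP-D3(BJ)/def2-SVP. Between B3LYP-D3(BJ)/def2-SVP and B3LYP-D3(BJ)/def2-TZVP this step's barrier moves by +3.5 kcal/mol: from 15.9 kcal/mol to 19.4 kcal/mol. Eight of ten of the 221 steps of its class computed alike show a move between +3.6 kcal/mol and +5.5 kcal/mol, with a median of +4.3 kcal/mol: this step lies under the lower end of that span. Add the class's median to a barrier at B3LYP-D3(BJ)/def2-SVP: in eight of ten or more of these steps the sum lay within 1.2 kcal/mol of the barrier at B3LYP-D3(BJ)/def2-TZVP; on a next step of the class allow for as much. This step's own sum, 20.2 kcal/mol, misses its barrier at B3LYP-D3(BJ)/def2-TZVP by 0.8 kcal/mol: within the allowance.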